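The question is which bonds change in `C[C:6]1(C)[O:2][CH:1]=[C:8]1c1ccncc1>>C[C:6](C)=[C:8](c1ccncc1)[CH:1]=[O:2]` and what barrier the step carries. As drawn, from left to right, this step is a four-electron ring opening of a 2H-oxete. Two methyl groups sit on C6, a pyridine ring sits on C8, joined through its carbon para to the nitrogen, and one hydrogen sits on C1. The reactant `C[C:6]1(C)[O:2][CH:1]=[C:8]1c1ccncc1` is a four-membered ring of O2, C1, C8 and C6, with a carbon-carbon double bond between C1 and C8 and with O2 as its one heteroatom. The product `C[C:6](C)=[C:8]([CH:1]=[O:2])c1ccncc1` is an open chain: C1 is an aldehyde carbon bearing its hydrogen, and C8 holds that aldehyde group and the pyridine ring. The one bond that breaks is O2-C6, between the oxygen and the carbon with the two methyl groups. C1-O2 rises to a double bond, which gives the carbonyl group of the aldehyde. C8-C6 rises to a double bond, which makes C6 the dimethyl end of an alkene. C1-C8 drops to a single bond. No structure was relaxed in a solvent model: each such model acts on the gas-phase geometries as they are; the level is B3LYP-D3(BJ)/def2-SVP throughout, and the kind of energy is electronic; each barrier stands above the reactant at its lowest located minimum. This step's barrier stands at 23.9 kcal/mol in the gas phase and at 22.6 kcal/mol in a conductor-like polarizable continuum model of toluene: the change of medium shifts the barrier by -1.3 kcal/mol. In the class as counted, 318 steps, the shifts centre on a median of -0.9 kcal/mol, with eight of ten inside -1.3 kcal/mol to -0.4 kcal/mol; this step belongs to those counted and lies at the lower edge of that span. Should a further step of the class come up, the estimate of the barrier in the conductor-like model of toluene is the value in the gas phase less 0.9 kcal/mol; the margin that goes with the estimate is 0.5 kcal/mol, the span's greatest distance from the median; the margin speaks of the shift alone and leaves open whether the continuum model is right; at 0.5 kcal/mol the margin is over half of the median's 0.9 kcal/mol: the rule says which way the barrier shifts rather than how far. On the present step 23.9 kcal/mol less 0.9 kcal/mol comes out at 23.0 kcal/mol; in the conductor-like model of toluene the calculation finds 22.6 kcal/mol, and that leaves 0.4 kcal/mol, inside the margin; without the 0.9 kcal/mol of the rule the gap is 1.3 kcal/mol.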